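The reactant `C1CC1[C@@H:2]1[O:3][CH2:7][CH2:5]1` is a ring of four atoms, one of them oxygen. C2 is bonded to the ring oxygen O3, to the ring methylene C5 and to a cyclopropyl group that stays outside the events. C7 is the methylene joined to O3, and it is also joined to C5. Neither C5 nor C7 carries anything but hydrogen. The products are the aldehyde `[O:3]=[CH:2]C1CC1` and the alkene `[CH2:7]=[CH2:5]`. To get there, C2-C5 breaks and C7-O3 breaks. C2-O3 rises to a double bond and C5-C7 rises to a double bond. The reacting atoms are thus the atoms of the oxygen ring itself, and the whole change is written `C1CC1[C@@H:2]1[O:3][CH2:7][CH2:5]1>>C1CC1[CH:2]=[O:3].[CH2:7]=[CH2:5]`.

What would one expect from these structures alone? The forecaster reasoned that a strictly even fragmentation of four centres should be disfavoured. It expected a single saddle point, but a path that would effectively run in two stages. On the sequence, the forecaster argued that cleavage of C2-C5 would leave an electron on C2 beside an oxygen lone pair and beside the bent bonds of the cyclopropyl ring, which could delocalize it. The forecaster thought that cleavage of C7-O3 would place such character on an unsubstituted methylene and on oxygen, where the cyclopropyl group could give no help. C2-C5 was therefore expected to change before C7-O3. The forecaster reasoned that a strong carbon-carbon single bond would have to be stretched with only partial compensation from the developing double bonds, so that the barrier should be that of thermal cleavages of saturated four-membered rings, with some relief expected from the cyclopropyl group. The transition state was expected to be central.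

Two conventions are needed for following the path. For energies, unless something else is named, an energy here is an electronic energy at B3LYP-D3(BJ)/def2-SVP in the gas phase, and a barrier is counted from the minimum at the reactant end of the path. For the bonds, by bond order is meant the Wiberg bond order in the IAO basis, by charge the IAO charge.

The place to look near the reactant end is the pair of ring bonds that are to be given up. 4% into the stretch of the path in which the bonds change, the electronic energy at B3LYP-D3(BJ)/def2-SVP in the gas phase stands at 17.7 kcal/mol above the minimum at the reactant end of the path; C2-C5 is 1.69 Å long (bond order 0.94), C7-O3 is 1.64 Å long (0.89).

Next comes the top of the profile, where the same two bonds are to be inspected again, with the energy beside them. 58% into that stretch the energy stands at 61.3 kcal/mol; C2-C5 is 2.03 Å long (bond order 0.43), C7-O3 is 1.98 Å long (0.38). This point is the saddle point, for which the optimised path has a barrier in electronic energy above the minimum at the reactant end of the path at B3LYP-D3(BJ)/def2-SVP in the gas phase that comes to 61.3 kcal/mol. A single-point energy on the same geometries yields a barrier in electronic energy above the minimum at the reactant end of the path at ωB97M-V/def2-TZVP//B3LYP-D3(BJ)/def2-SVP in the gas phase that comes to 63.6 kcal/mol. On the height of the profile, the blind forecast of 57.0 kcal/mol for the barrier in electronic energy above the minimum at the reactant end of the path at B3LYP-D3(BJ)/def2-SVP in the gas phase was 4.3 kcal/mol too low.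

Where does the saddle point stand among the bond changes? The blind forecast that the transition state would be central holds: judged by how far the bond changes have come, the transition state is central.

How the two cleavages are distributed over the path is the remaining matter, and it has two sides. As to the number of stages, the forecast that the path would run in two stages does not hold: the path has a single stage. The sequence of the two breaking bonds is a separate question: the forecast that C2-C5 would change before C7-O3 along the path stays open: the calculation does not settle it.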